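`C/[CH:5]=[CH:7]/[CH:9]=[CH:3]/Cl.Fc1ccc(C[CH:6]=[O:2])cc1`

We begin with the ring on the board: six atoms, C3, C9, C7, C5, O2 and C6, and every bond that changes lies along it. Beside the ring we write out the whole reaction: `C/[CH:5]=[CH:7]/[CH:9]=[CH:3]/Cl.Fc1ccc(C[CH:6]=[O:2])cc1>>C[C@@H:5]1[CH:7]=[CH:9][C@H:3](Cl)[C@H:6](Cc2ccc(F)cc2)[O:2]1`. The step drawn here, read from left to right, is a hetero-Diels-Alder reaction of a diene with a heterodienophile. Reading around the ring, we can see from the drawing what has to happen. C3-C6 forms, and C5-O2 forms. C6-O2 drops to a single bond, C3-C9 and C7-C5 drop to single bonds, and C9-C7 rises to a double bond. The chlorine stays on C3, the methyl group on C5 and the fluorobenzyl group on C6. The transition state in the calculation is endo.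

So we have one saddle point, and we want to say how high it stands. What do we write down as the barrier? What becomes of that figure as we walk through the kinds of energy, and what becomes of it as we walk through the levels?

Let us fix our terms. The level is ωB97M-V/def2-TZVP//B3LYP-D3(BJ)/def2-SVP in the gas phase, the energies are given in electronic energy and a barrier is counted from the separated molecules, unless something else is named. On those terms, the step carries a barrier of 19.8 kcal/mol in electronic energy above the separated molecules at ωB97M-V/def2-TZVP//B3LYP-D3(BJ)/def2-SVP in the gas phase.

Now we walk from that bare figure through the kinds of energy. Zero-point energy comes in at the start of the walk, and we get a barrier of 22.0 kcal/mol in electronic energy with zero-point energy above the separated molecules at ωB97M-V/def2-TZVP//B3LYP-D3(BJ)/def2-SVP in the gas phase. Enthalpy comes next, with a barrier of 20.9 kcal/mol in enthalpy above the separated molecules at ωB97M-V/def2-TZVP//B3LYP-D3(BJ)/def2-SVP in the gas phase.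

The next quantity is the one that enters the rate constant of transition-state theory, the difference between the saddle point and the starting molecules in their chosen standard state.

For this step the calculation has a barrier of 36.8 kcal/mol in free energy (harmonic, 1 atm) above the separated molecules at ωB97M-V/def2-TZVP//B3LYP-D3(BJ)/def2-SVP in the gas phase. The treatment of the low modes is our next choice, and there we write a barrier of 37.1 kcal/mol in free energy (low modes after Grimme, 1 atm) above the separated molecules at ωB97M-V/def2-TZVP//B3LYP-D3(BJ)/def2-SVP in the gas phase. The standard state is the remaining choice, and we write a barrier of 34.9 kcal/mol in free energy (harmonic, 1 M) above the separated molecules at ωB97M-V/def2-TZVP//B3LYP-D3(BJ)/def2-SVP in the gas phase. Beside it goes a barrier of 35.2 kcal/mol in free energy (low modes after Grimme, 1 M) above the separated molecules at ωB97M-V/def2-TZVP//B3LYP-D3(BJ)/def2-SVP in the gas phase.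

Now we keep the geometries and change the level. What does each one give?

The barrier in electronic energy above the separated molecules in the gas phase, always with the saddle point and the minima on both sides as optimised at B3LYP-D3(BJ)/def2-SVP, comes to 12.8 kcal/mol at B3LYP-D3(BJ)/def2-SVP, 18.7 kcal/mol at B3LYP-D3(BJ)/def2-TZVP, 16.7 kcal/mol at ωB97X-D/def2-SVP, 22.3 kcal/mol at ωB97X-D/def2-TZVP and 19.8 kcal/mol at ωB97M-V/def2-TZVP. How does each stand against the level that produced the geometries? Set against B3LYP-D3(BJ)/def2-SVP, B3LYP-D3(BJ)/def2-TZVP//B3LYP-D3(BJ)/def2-SVP raises the barrier, counted from the separated molecules, by 5.9 kcal/mol; both barriers are in electronic energy in the gas phase. For the next one on the board, set against B3LYP-D3(BJ)/def2-SVP, ωB97X-D/def2-SVP//B3LYP-D3(BJ)/def2-SVP raises the barrier, counted from the separated molecules, by 3.9 kcal/mol; both barriers are in electronic energy in the gas phase. And for the third, set against B3LYP-D3(BJ)/def2-SVP, ωB97X-D/def2-TZVP//B3LYP-D3(BJ)/def2-SVP raises the barrier, counted from the separated molecules, by 9.5 kcal/mol; both barriers are in electronic energy in the gas phase.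

Where does the step lead? The path ends with a reaction energy of -18.0 kcal/mol in electronic energy between the minima at the two ends of the path at ωB97M-V/def2-TZVP//B3LYP-D3(BJ)/def2-SVP in the gas phase. We also note a reaction energy of -14.6 kcal/mol in electronic energy between the minima at the two ends of the path at B3LYP-D3(BJ)/def2-SVP in the gas phase.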